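I start with what is drawn. In `C/[CH:4]=[S+:5]/[O-:9]` a methyl group and one hydrogen sit on C4, C4 is double-bonded to S5, and S5 carries O9. The formal positive charge stands on S5 and the formal negative charge on O9. In `FC(F)(F)[C:8]1=[CH:7]CCCC1` the trifluoromethyl group sits on C8, and C7 next to it carries one hydrogen. That second molecule has a ring of six carbons. The whole step is drawn as `C/[CH:4]=[S+:5]/[O-:9].FC(F)(F)[C:8]1=[CH:7]CCCC1>>C[C@@H:4]1[S:5][O:9][C@:8]2(C(F)(F)F)CCCC[C@H:7]12`.

As drawn, from left to right, this step is a 1,3-dipolar cycloaddition of a sulfine (a thiocarbonyl oxide) to an alkene. The ring that holds the reacting double bond sits under the dipole's middle atom, and the group on that ring's reacting carbon points away from that atom.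

I read the bonds off the drawing. Two bonds form: C4-C7 and O9-C8. C4-S5 drops to a single bond. C7-C8 drops to a single bond. The new ring holds five atoms: C4, S5, O9, C8 and C7.

Now my questions. How high is the saddle point? Which number do I call the barrier? Where does the step end?

I need a convention before any energy: barriers are counted from the separated molecules; unless something else is named they are given in electronic energy, in the gas phase, at ωB97M-V/def2-TZVP//B3LYP-D3(BJ)/def2-SVP. My starting value is a barrier in electronic energy above the separated molecules at ωB97M-V/def2-TZVP//B3LYP-D3(BJ)/def2-SVP in the gas phase that comes to 21.1 kcal/mol.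

Next I add the vibrations, one layer at a time. Zero-point energy brings me to a barrier in electronic energy with zero-point energy above the separated molecules at ωB97M-V/def2-TZVP//B3LYP-D3(BJ)/def2-SVP in the gas phase that comes to 22.5 kcal/mol. I take enthalpy as the next kind, and the calculation has a barrier in enthalpy above the separated molecules at ωB97M-V/def2-TZVP//B3LYP-D3(BJ)/def2-SVP in the gas phase that comes to 21.9 kcal/mol. Then comes free energy, where I write down a barrier in free energy (harmonic, 1 atm) above the separated molecules at ωB97M-V/def2-TZVP//B3LYP-D3(BJ)/def2-SVP in the gas phase that comes to 36.3 kcal/mol.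

Grimme's treatment gives each vibration an entropy between that of a harmonic oscillator and that of a free rotor, closer to the rotor the softer the vibration, while zero-point energy and enthalpy stay harmonic. Applied to this saddle point, it yields a barrier in free energy (low modes after Grimme, 1 atm) above the separated molecules at ωB97M-V/def2-TZVP//B3LYP-D3(BJ)/def2-SVP in the gas phase that comes to 36.4 kcal/mol.

One choice remains, the standard state, so I change it and keep each treatment of the modes. The harmonic treatment now yields a barrier in free energy (harmonic, 1 M) above the separated molecules at ωB97M-V/def2-TZVP//B3LYP-D3(BJ)/def2-SVP in the gas phase that comes to 34.4 kcal/mol. Grimme's treatment yields a barrier in free energy (low modes after Grimme, 1 M) above the separated molecules at ωB97M-V/def2-TZVP//B3LYP-D3(BJ)/def2-SVP in the gas phase that comes to 34.5 kcal/mol.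

Last, I turn to where the step leads, the ring in `C[C@@H]1SO[C@]2(C(F)(F)F)CCCC[C@H]12`. The step has a reaction energy of -32.9 kcal/mol in electronic energy between the minima at the two ends of the path at B3LYP-D3(BJ)/def2-SVP in the gas phase. It also has a reaction energy of -27.6 kcal/mol in electronic energy between the minima at the two ends of the path at ωB97M-V/def2-TZVP//B3LYP-D3(BJ)/def2-SVP in the gas phase.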